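`C=[C:9](C/[CH:8]=[CH:3]/N)[NH:5]N`

Which bonds have to be made and broken among C9, C8, C3 and N5? Read them off the reaction as drawn: `C=[C:9](C/[CH:8]=[CH:3]/N)[NH:5]N>>C=[C:9]1C[CH:8]1[CH:3](N)[NH:5]N`. The steps classed with this one are steps that start from one molecule, taken from two public data sets and computed anew; they share one pattern of bonds with it: a carbon-carbon bond forms, a carbon-nitrogen bond forms, a carbon-nitrogen bond breaks and a carbon-carbon double bond becomes a single bond. Of a structure only the changing bonds, and which of them have an atom in common, decide on membership; 10 non-hydrogen atoms is the largest member's size.

The reactant is an open-chain molecule with no ring in it. What sits at C9? It carries a terminal methylene through a carbon-carbon double bond, a hydrazinyl group through N5, and a methylene link that joins it to C8. C8 and C3 share the other double bond of the chain. C8 has one hydrogen, and C3 has one hydrogen and an amino group. N5 has one hydrogen and is bonded to a terminal amino nitrogen. Now the changes: N5-C9 breaks and N5-C3 forms. C9-C8 forms, and C3-C8 drops to a single bond. At the saddle point the reacting atoms C9, C8, C3 and N5 form a ring of four atoms. And what is new in the product? A three-membered carbon ring made of C9, C8 and the methylene link, with the terminal methylene on C9 outside it. C8 now bears C3 as its substituent, and C3 bears both the amino group and the hydrazinyl group through N5.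

In this class one molecule passes through the saddle point; level, geometries and harmonic frequencies: B3LYP-D3(BJ)/def2-SVP, gas phase; both barriers count from the minimum at the reactant end of the path. A barrier with zero-point energy is the electronic barrier plus the change in the energy that vibrations retain at absolute zero. This step has an electronic barrier of 77.9 kcal/mol; with zero-point energy it stands at 76.5 kcal/mol: a correction of -1.4 kcal/mol. 180 steps counted for the class: a median correction of -2.0 kcal/mol, four in five between -3.8 kcal/mol and -1.2 kcal/mol; this step's correction lies inside that range. With 2.0 kcal/mol taken off, the electronic barrier met the barrier with zero-point energy within 1.8 kcal/mol in at least four of five counted steps; the same serves for a further step of the class. Here: 75.9 kcal/mol with the median correction, 76.5 kcal/mol by the calculation: 0.6 kcal/mol apart, inside the margin.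

How often such an estimate holds was counted on some computed cases of the class; for further cases it may hold less often.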